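Start with what the forecaster could see: the structures, the bonds that change and what was being asked. It saw no number of the calculation. You have the same view now: `c1cn(nc1)-c1c(c(nc(-n2c[c:6](cn2)[O-:7])n1)N)Br.C[CH2:1][Br:4]>>c1(-n2nc[c:6]([O:7][CH2:1]C)c2)nc(-n2nccc2)c(Br)c(n1)N.[Br-:4]`. On one side, the oxido oxygen O7 sits on C6 of a pyrazole ring. That ring is joined through a nitrogen to a pyrimidine carrying an amino group, a bromine and a second pyrazole ring. On the other side, C1 is the methylene carbon of the bromoethane and bears Br4. O7-C1 forms and C1-Br4 breaks. The drawing shows a substitution of halide by an aryloxide.

What would you make of O7 as a nucleophile? The forecaster judged it to be a fairly weak one for an anion. The forecaster reasoned that the charge would spread from the oxygen into the rings, much as in an electron-poor phenoxide. It reasoned that the pyrimidine would be strongly electron-poor and that the amino group would give back only a little electron density. The forecaster argued that this stabilised anion should face a raised barrier, since the delocalisation would be lost at the ether oxygen. The forecaster thought that bromide would be a good leaving group. It also reasoned that the ion-dipole attraction between the partners would be partly given up at the transition state. The forecaster concluded with one value for the barrier. The forecaster reasoned that the stabilised nucleophile would shape the transition state too, and it guessed one length each for O7-C1 and C1-Br4 there.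

Now for the calculation. The origin of the structures and energies is a neural network potential named OrbMol v2. In everything below, counting starts at the complex of the two partners, in gas-phase free energy (Grimme's treatment of low modes, 1 atm and 298 K), except where stated. So how high is the barrier? The computation returns a barrier of 12.1 kcal/mol. The blind forecast of 19.0 kcal/mol for the barrier lies 6.9 kcal/mol over the calculated value. The barrier rests on one initial conformer.

What does the saddle point look like? For this picture, the charges and the Wiberg bond orders stem from GFN2-xTB. Look at the geometry around C1: the transition state has an angle O7-C1-Br4 of 164° in the transition structure. How does the charge lie between the partners? The substrate has given up charge at the transition state, and the bromoethane has taken up charge at the saddle point. The bonds at this point show a bond order of 0.30 for O7-C1 at the saddle point, a bond order of 0.56 for C1-Br4 and a bond order of 1.31 for C6-O7.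

What about the lengths, beginning with the new bond? The optimised product has O7-C1 at 1.43 Å at the product end of the path, and the saddle point has O7-C1 of length 2.09 Å in the transition state. The guess of 1.93 Å for O7-C1 is 0.16 Å shorter than the calculated value. And the bond that breaks? The reactant shows C1-Br4 at 1.98 Å at the reactant end of the path, and the saddle point shows C1-Br4 of length 2.39 Å at the transition state. The guess of 2.42 Å for C1-Br4 is 0.03 Å longer than the calculated value. The potential was built to copy ωB97M-V with def2-TZVPD.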